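A: Here is the step: `N#C[C:3](=[CH2:8])[CH-:9][N+:1]#[C:2]C1CC1>>N#C[C:3]1=[CH:9][N:1]=[C:2](C2CC2)[CH2:8]1`.

A: C2-C8 forms, and it is the one new bond drawn. C9-C3 rises to a double bond, C3-C8 drops to a single bond, and C2-N1, drawn triple on the left, is drawn double on the right. Nothing breaks outright.

B: So the methylene end C8 is joined to C2, the carbon that carries the cyclopropyl ring, and the cyano group stays on C3. What do we call this?

A: The step drawn here, read from left to right, is a 1,5-electrocyclisation of a C-vinyl nitrile ylide.

B: How high is the climb, and what do we mean by the barrier of this one saddle point? Does a single number serve, or do several?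

A: We need a convention to begin with. Unless something else is named, barriers are counted from the reactant at its lowest located minimum and given in electronic energy, in the gas phase, at ωB97M-V/def2-TZVP//B3LYP-D3(BJ)/def2-SVP. On that footing the calculation gives an 8.6 kcal/mol barrier in electronic energy above the reactant at its lowest located minimum at ωB97M-V/def2-TZVP//B3LYP-D3(BJ)/def2-SVP in the gas phase.

B: That number is bare electronic energy. Where does the saddle point stand once zero-point energy enters?

A: The step carries an 8.4 kcal/mol barrier in electronic energy with zero-point energy above the reactant at its lowest located minimum at ωB97M-V/def2-TZVP//B3LYP-D3(BJ)/def2-SVP in the gas phase.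

B: And enthalpy?

A: The enthalpy of activation is the enthalpy of the saddle point minus that of the reactant, so it carries the vibrational terms at the chosen temperature on top of the electronic term. For this step the calculation arrives at a 7.8 kcal/mol barrier in enthalpy above the reactant at its lowest located minimum at ωB97M-V/def2-TZVP//B3LYP-D3(BJ)/def2-SVP in the gas phase.

B: Free energy next, with every mode treated as harmonic?

A: Two standard states belong here. The first gives a 9.5 kcal/mol barrier in free energy (harmonic, 1 atm) above the reactant at its lowest located minimum at ωB97M-V/def2-TZVP//B3LYP-D3(BJ)/def2-SVP in the gas phase. The second gives a 9.5 kcal/mol barrier in free energy (harmonic, 1 M) above the reactant at its lowest located minimum at ωB97M-V/def2-TZVP//B3LYP-D3(BJ)/def2-SVP in the gas phase.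

B: What happens when the low modes get their own treatment?

A: The same two standard states apply. The first yields a 9.0 kcal/mol barrier in free energy (low modes after Grimme, 1 atm) above the reactant at its lowest located minimum at ωB97M-V/def2-TZVP//B3LYP-D3(BJ)/def2-SVP in the gas phase. The second yields a 9.0 kcal/mol barrier in free energy (low modes after Grimme, 1 M) above the reactant at its lowest located minimum at ωB97M-V/def2-TZVP//B3LYP-D3(BJ)/def2-SVP in the gas phase.

B: How large is that move as a shift, taken at the level of the geometries?

A: Going from electronic energy to free energy (low modes after Grimme, 1 M) at B3LYP-D3(BJ)/def2-SVP in the gas phase moves the barrier, counted from the reactant at its lowest located minimum, by 0.4 kcal/mol: the two values count as about the same.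

B: Where does the step lead?

A: The step has a reaction energy of -45.0 kcal/mol in electronic energy between the minima at the two ends of the path at B3LYP-D3(BJ)/def2-SVP in the gas phase. It has a reaction energy of -52.8 kcal/mol in electronic energy between the minima at the two ends of the path at ωB97M-V/def2-TZVP//B3LYP-D3(BJ)/def2-SVP in the gas phase.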